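`COC(=O)[C:4]1=[CH:7]CC[CH:8]=[CH:3]1.[CH2:6]=[O:9]`

Let us start at the board with the diene ring and what hangs on it. Each ring carries a single group, always on C4. C4 is bonded to C7 and to C3, and C3 is bonded to C8, so the group stands one bond from C7 and two bonds from C8. C7 and C8 themselves bear hydrogen and a ring methylene, the same in all four members. We draw the methoxycarbonyl member as `COC(=O)C1=CCCC=C1`, the chloro member as `ClC1=CCCC=C1`, the cyano member as `N#CC1=CCCC=C1` and the methyl member as `CC1=CCCC=C1`. The partner every time is formaldehyde, `C=O`.

Now the bonds, with the labels of the methoxycarbonyl member: `COC(=O)[C:4]1=[CH:7]CC[CH:8]=[CH:3]1.[CH2:6]=[O:9]>>COC(=O)[C:4]1=[CH:3][C@H:8]2CC[C@@H:7]1[O:9][CH2:6]2`. The labels on the reacting atoms are the same in the other three. Two bonds form, C8-C6 and C7-O9. C6-O9 drops to a single bond. C8-C3 and C4-C7 drop to single bonds as well, and C3-C4 rises to a double bond. The drawn product, `COC(=O)[C:4]1=[CH:3][C@H:8]2CC[C@@H:7]1[O:9][CH2:6]2`, has C6 and O9 as a bridge between C8 and C7.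

How do we sort the four as drawn? In the methoxycarbonyl and cyano members, the atom attached to C4 is a carbon with a multiple bond to a heteroatom. In the methyl member it is a carbon with three hydrogens. In the chloro member a halogen stands directly on C4.

What would one forecast from these drawings alone? The forecaster reasoned that formaldehyde would act as the electrophile and, mistakenly, that partial positive character would gather in the diene around C4 and C7; attack at C8 would put that character on C3 and C7, the ends of the allyl unit, not on the middle carbon C4. It reasoned that any group feeding density into the diene would lower the barrier and that any group pulling density out would raise it. The forecaster expected that the methyl member would have the lowest barrier, in the mistaken belief that its donor group, on the middle carbon, was placed where that positive character could spread. It reasoned that chlorine would withdraw inductively and would donate through its lone pairs. It judged that this would put the chloro member above the methyl member and below the two conjugating acceptors. The forecaster expected that the methoxycarbonyl and cyano groups would both raise the barrier by conjugation. It judged that the cyano group would be the stronger acceptor and that the cyano member would stand above the methoxycarbonyl member.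

Let us fix our convention for the heights we put up: barriers are counted from the separated molecules; unless something else is named they are given in electronic energy, in the gas phase, at ωB97M-V/def2-TZVP//B3LYP-D3(BJ)/def2-SVP.

Now to the barriers. The blind forecast that the barriers would rise in the order the methyl member, the chloro member, the methoxycarbonyl member and the cyano member does not hold: in rising order of the barrier in electronic energy above the separated molecules at ωB97M-V/def2-TZVP//B3LYP-D3(BJ)/def2-SVP in the gas phase: the methoxycarbonyl member, 18.8 kcal/mol; the cyano member, 20.2 kcal/mol; the methyl member, 21.6 kcal/mol, and the chloro member, 21.7 kcal/mol, about the same. Across the four we have a range of 2.9 kcal/mol between the lowest and the highest value of the barrier in electronic energy above the separated molecules at ωB97M-V/def2-TZVP//B3LYP-D3(BJ)/def2-SVP in the gas phase in the series.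

Now the reaction energies. In rising order of the reaction energy in electronic energy between the separate, relaxed molecules of the two sides at ωB97M-V/def2-TZVP//B3LYP-D3(BJ)/def2-SVP in the gas phase: the methyl member, -25.4 kcal/mol, and the methoxycarbonyl member, -25.1 kcal/mol, and the chloro member, -24.9 kcal/mol, and the cyano member, -24.9 kcal/mol, about the same.

Next we look at the saddle points themselves. The methoxycarbonyl structure has 2.07 Å for C8-C6 and 2.03 Å for C7-O9 at the transition state of the methoxycarbonyl member. Beside it we write 2.08 Å for C8-C6 and 2.02 Å for C7-O9 at the transition state of the cyano member. The optimised geometries of the other two give 2.04 Å for C8-C6 and 2.07 Å for C7-O9 at the transition state of the chloro member, and then 2.04 Å for C8-C6 and 2.10 Å for C7-O9 at the transition state of the methyl member.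

Does the C7-O9 distance at the transition state go along with the barrier?

Among the four members, in every pair that differs in both, the lower barrier in electronic energy above the separated molecules at ωB97M-V/def2-TZVP//B3LYP-D3(BJ)/def2-SVP in the gas phase goes with the shorter C7-O9 distance at the transition state; in one further pair the barrier differs though that distance does not.

We turn now to bond orders: by bond order is meant the Wiberg bond order in the IAO basis, at B3LYP-D3(BJ)/def2-SVP. Take the methyl member: C8-C6 has covered 46% of the way to its product bond order at the transition state of the methyl member, and C7-O9 has covered 32% of the way to its product bond order. On the line beneath we put the chloro member: C8-C6 has covered 47% of the way to its product bond order at the transition state of the chloro member, and C7-O9 has covered 33% of the way to its product bond order. The methoxycarbonyl group comes with these figures: C8-C6 has covered 45% of the way to its product bond order at the transition state of the methoxycarbonyl member, and C7-O9 has covered 36% of the way to its product bond order. For the cyano group we write: C8-C6 has covered 44% of the way to its product bond order at the transition state of the cyano member, and C7-O9 has covered 36% of the way to its product bond order.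

Where does each saddle point sit along its path? The transition state of the methyl member is early. Of the other three, the transition state of the methoxycarbonyl member is central, the transition state of the cyano member is central, and the transition state of the chloro member is central.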